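`[H]/N=[CH:7]\[C@@H:1](O)[C:2](=O)[OH:8]`

C7-O8 has to be made, and C1-C7 and C2-O8 have to be broken, in `[H]/N=[CH:7]\[C@@H:1](O)[C:2](=O)[OH:8]>>O=[C:2]=[CH:1]O.[H]/N=[CH:7]\[OH:8]`. What changes in this step is this: a carbon-oxygen bond forms, a carbon-carbon bond breaks, a carbon-oxygen bond breaks and a carbon-carbon single bond becomes a double bond; the class of this step holds steps that start from one molecule, taken from two public data sets and computed anew, that share one pattern of such changes with it. Of a structure only the changing bonds, and which of them have an atom in common, decide on membership; 10 non-hydrogen atoms is the largest member's size. The reactant is a chain of three carbons with a functional group at each end. C2 is a carboxylic acid carbon, carrying a carbonyl oxygen and the hydroxyl oxygen O8. C7 is an imine carbon, carrying one hydrogen and a double bond to a nitrogen that has a hydrogen of its own. Between them stands C1, a stereocentre with a hydroxyl group and a hydrogen on it. The oxygen that joins C7 comes from the acid group, and the imine carbon parts from the chain at C1. At the saddle point the reacting atoms C1, C2, O8 and C7 form a ring of four atoms. Two molecules come out. One is `O=[C:2]=[CH:1]O`, a ketene with a hydroxyl group on C1: C1-C2 rises to a double bond, and C2 now bears the carbonyl oxygen and C1 alone. The other is `[H]/N=[CH:7]\[OH:8]`, formimidic acid: C7 now bears O8 where it bore C1, next to its double bond to nitrogen. The geometries come from B3LYP-D3(BJ)/def2-SVP; the barriers, electronic energies in the gas phase, count from the minimum at the reactant end of the path. Between B3LYP/def2-SVP and B3LYP-D3(BJ)/def2-SVP this step's barrier moves by -0.2 kcal/mol: from 80.6 kcal/mol to 80.4 kcal/mol. Eight of ten of the 343 steps of its class computed alike show a move between -0.8 kcal/mol and +0.4 kcal/mol, with a median of -0.1 kcal/mol: this step lies inside that span. The class's median move is small, -0.1 kcal/mol, so it is the allowance that counts; take the barrier at B3LYP/def2-SVP of a next step computed alike and add the median of its class; the barrier at B3LYP-D3(BJ)/def2-SVP should lie within 0.7 kcal/mol of that: the sum lay that near in eight of ten or more of the steps counted. Left as it stands, this step's 80.6 kcal/mol at B3LYP/def2-SVP lies 0.2 kcal/mol from its barrier at B3LYP-D3(BJ)/def2-SVP; with the median added the sum reads 80.5 kcal/mol and misses by 0.1 kcal/mol: within the allowance. The 343 steps counted include this step.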